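I start with what is drawn: `COC(=O)[C:3]1=[C:1](c2ccc(C#N)cc2)[O:9][C:10](=[O:5])[C:2]1=[O:6]>>COC(=O)[C:3]([C:1](c1ccc(C#N)cc1)=[O:9])=[C:2]=[O:6].[C-:10]#[O+:5]`. The ring has five atoms. It runs C1, O9, C10, C2, C3. C1 carries an aryl ring with a cyano group. C3 carries the ester group. C2 carries O6 as a carbonyl oxygen. C10 carries O5 the same way. C10 sits between O9 and C2.

The step drawn here, read from left to right, is a loss of carbon monoxide from a furan-2,3-dione to an alpha-oxoketene.

I count the bonds that break. There are two: O9-C10 and C10-C2. Both sit on C10. So C10 leaves with O5, as carbon monoxide. C2 keeps O6 and ends as the ketene carbon. C1 keeps O9 and ends as a ketone carbon.

Which bond goes is the real question. The forecaster reasoned that C10-C2 should be weak, since it joins two carbonyl carbons. The forecaster thought that O9-C10 would resist until the carbon fragment was partly detached. It expected the motion to fall into two stages: the opening of C10-C2, then the severing of O9-C10. The forecaster argued that the release of so stable a small molecule should pull the transition state toward the middle of the path. It reasoned that the barrier should be the cost of breaking that weak bond.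

Now I follow the path from the reactant end. Before any energy I fix the terms: energies are given in electronic energy at B3LYP-D3(BJ)/def2-SVP in the gas phase, unless something else is named, and a barrier is counted from the minimum at the reactant end of the path. Bond orders are Wiberg bond orders in the IAO basis.

I fix on C10 and its two ring bonds: at 24% of the stretch of the path in which the bonds change the electronic energy at B3LYP-D3(BJ)/def2-SVP in the gas phase is 22.8 kcal/mol above the minimum at the reactant end of the path, with O9-C10 at 1.81 Å (bond order 0.49), C10-C2 at 1.76 Å (0.70).

Where does the transition state lie? The transition state comes at 49% of the stretch of the path in which the bonds change. The blind forecast that the transition state would be central does not hold: judged by how far the bond changes have come, the transition state is late.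

How high does the path go? The climb comes out as a barrier in electronic energy above the minimum at the reactant end of the path at B3LYP-D3(BJ)/def2-SVP in the gas phase that comes to 29.9 kcal/mol. Beside it stands a barrier in electronic energy above the minimum at the reactant end of the path at ωB97M-V/def2-TZVP//B3LYP-D3(BJ)/def2-SVP in the gas phase that comes to 26.8 kcal/mol. The blind forecast of 31.0 kcal/mol for the barrier in electronic energy above the minimum at the reactant end of the path at B3LYP-D3(BJ)/def2-SVP in the gas phase was 1.1 kcal/mol too high, which counts as a hit.

Which of the two bonds goes ahead of the other? At the transition state, O9-C10 is further along than C10-C2.

Where does each bond reach the middle of its change? O9-C10 reaches half of its change at 25% of the stretch of the path in which the bonds change, and C10-C2 reaches half of its change at 43% of that stretch. On sequence, the blind forecast that C10-C2 would change before O9-C10 along the path does not hold: along the path C10-C2 lags behind O9-C10.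

Does the path run in one stage or in two? The forecast that the path would run in two stages does not hold: the path runs in one stage.

I go back to C10 and its two ring bonds: at 97% of the stretch of the path in which the bonds change the electronic energy at B3LYP-D3(BJ)/def2-SVP in the gas phase is 24.2 kcal/mol above the minimum at the reactant end of the path, with O9-C10 at 2.48 Å (bond order 0.07), C10-C2 at 2.67 Å (0.05). At 97% of that stretch the path is not yet at its end: the energy there lies 6.8 kcal/mol above the minimum at the product end of the path. The calculation gives a reaction energy in electronic energy between the minima at the two ends of the path at B3LYP-D3(BJ)/def2-SVP in the gas phase that comes to 17.4 kcal/mol. With the geometries unchanged, a better level, ωB97M-V/def2-TZVP, gives this step a reaction energy of +8.5 kcal/mol.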